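`O=[S@:7]1[CH2:4][CH:2]=[CH:5][C@@H:9](c2cccc(F)c2)[O:3]1`

Look for two bonds to break, C4-S7 and C9-O3, in `O=[S@:7]1[CH2:4][CH:2]=[CH:5][C@@H:9](c2cccc(F)c2)[O:3]1>>O=[S:7]=[O:3].Fc1cccc(/[CH:9]=[CH:5]/[CH:2]=[CH2:4])c1`. As drawn, from left to right, this step is a retro-hetero-Diels-Alder loss of sulfur dioxide from a sultine to a diene. On the left stands one molecule, `O=[S@:7]1[CH2:4][CH:2]=[CH:5][C@@H:9](c2cccc(F)c2)[O:3]1`, a six-membered ring of S7, O3, C9, C5, C2 and C4. S7 carries a second, unlabelled oxygen through a double bond, and within the ring it is bonded to O3 and C4. C4 is a methylene carbon with two hydrogens. C9 carries one hydrogen and a phenyl ring with fluorine meta to the point of attachment. C2 and C5 each carry one hydrogen and are joined by a double bond. S7 and C9 are stereocentres as drawn. On the right stand two molecules. One is sulfur dioxide, `O=[S:7]=[O:3]`, made up of S7, O3 and the unlabelled oxygen. The other is the open-chain diene `[CH2:4]=[CH:2]/[CH:5]=[CH:9]/c1cccc(F)c1`, with C4 as its methylene end and C9 at the other end, bearing the fluorinated phenyl ring. O3-S7 rises to a double bond. C4-C2 and C5-C9 each rise to a double bond, and C2-C5 drops to a single bond. The C5-C9 double bond is drawn trans. A reaction energy is the difference between the separate, relaxed molecules of the two sides; the energies are electronic, in the gas phase; both levels are run on one set of geometries, from B3LYP-D3(BJ)/def2-SVP. From B3LYP-D3(BJ)/def2-SVP to B3LYP-D3(BJ)/def2-TZVP this step's reaction energy goes from 10.0 kcal/mol to -1.0 kcal/mol: the reaction energy shifts by -11.0 kcal/mol; the two levels give the reaction energy opposite signs. Among the 326 steps counted for this class, shifts run from -11.6 kcal/mol to -10.1 kcal/mol in eight cases of ten, with a median of -10.8 kcal/mol; among those counted, this step lies inside that span. With a further step of this class in hand, take 10.8 kcal/mol off the value at B3LYP-D3(BJ)/def2-SVP, and the result estimates that step's reaction energy at B3LYP-D3(BJ)/def2-TZVP, with a margin of 0.8 kcal/mol, that span's farthest reach from its median; such a margin covers the move from one level to the other and says nothing of the error left at the second. Applied to this step, the rule turns 10.0 kcal/mol into -0.8 kcal/mol (less 10.8 kcal/mol); the calculation at B3LYP-D3(BJ)/def2-TZVP has -1.0 kcal/mol, 0.2 kcal/mol away, inside the margin. On the same geometries ωB97M-V/def2-TZVP gives this step a reaction energy of +5.1 kcal/mol. Whether the step is uphill or downhill therefore depends on the level.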